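`[CH2:3]=[N+:5]=[N-:6].FC(F)(F)[C:2]#[N:8]>>FC(F)(F)[C:2]1=[N:8][N:6]=[N:5][CH2:3]1`

`[CH2:3]=[N+:5]=[N-:6].COC[C:2]#[N:8]>>COC[C:2]1=[N:8][N:6]=[N:5][CH2:3]1`

One class holds both reactions shown: taken from left to right as drawn, either one is a 1,3-dipolar cycloaddition of a diazo compound to a cyano group.

The trifluoromethyl member and the methoxymethyl member share one left-hand molecule, the diazo compound `[CH2:3]=[N+:5]=[N-:6]`: its methylene carbon C3 is bonded to N5, and N6 ends the chain, with a positive formal charge on N5 and a negative one on N6. Beside it stands a molecule with a cyano group, in which C2 is triple-bonded to N8. The right-hand side of each reaction is a single molecule without formal charges, with a five-membered ring of C2, N8, N6, N5 and C3. Two bonds form, C3-C2 and N6-N8, and no link between two atoms is gone. C3-N5 drops to a single bond, and C2-N8, triple on the left, is double on the right. The one group changed is the substituent on C2: the trifluoromethyl group in one member, the methoxymethyl group in the other. On both sides of each reaction it is bonded directly to C2, an atom whose bonds change.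

Neither the level nor the medium changes: each number is a reaction energy at B3LYP-D3(BJ)/def2-SVP in the gas phase; neither kind of energy has structures of its own: structures and harmonic frequencies are those of B3LYP-D3(BJ)/def2-SVP; a reaction energy is, for both members, the difference between the separate, relaxed molecules of the two sides, left-hand side subtracted from right-hand side; reaction energies are ranked with their signs, the more negative being the lower, and not ranked at 1.0 kcal/mol or less apart; the zero-point-corrected energy of a molecule is its electronic energy together with what its harmonic vibrations hold at absolute zero.

For the reaction energy in electronic energy the calculation returns -18.9 kcal/mol for the trifluoromethyl member and -13.8 kcal/mol for the methoxymethyl member: the trifluoromethyl member is lower in reaction energy by 5.1 kcal/mol.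

The trifluoromethyl member has a reaction energy of -14.6 kcal/mol in the zero-point-corrected energy, the methoxymethyl member one of -9.6 kcal/mol; the two differ by 5.0 kcal/mol, with the trifluoromethyl member the lower.

On paper, the methoxymethyl member's reaction forwards and the trifluoromethyl member's backwards add up to an exchange, whose energy is the methoxymethyl member's reaction energy less the trifluoromethyl member's.

From electronic energy to the zero-point-corrected energy, +4.3 kcal/mol is the shift of the trifluoromethyl member's reaction energy and +4.2 kcal/mol that of the methoxymethyl member's; the difference was +5.1 kcal/mol and becomes +5.0 kcal/mol: a change of 0.1 kcal/mol.

From 40 reactions of this class 50 pairs were formed and counted: signs aside, the median is 4.2 kcal/mol for a reaction energy's shift and 0.2 kcal/mol for a difference's change, and 0.8 kcal/mol bounds the change in eight pairs out of ten; for the 41 pairs that can be ranked in electronic energy, the ranking in the zero-point-corrected energy is the same in 38, reversed in none and too close to call in 3; this pair is one of the pairs counted for the class.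

For one more pair from the class, no correction is applied: the difference in electronic energy is taken over in the zero-point-corrected energy, and eight times out of ten that misses by 0.8 kcal/mol or less; the lower member stays the lower in 38 of 41 pairs that can be ranked; one reaction energy alone shifts by 4.2 kcal/mol in the median, at least double the 0.2 kcal/mol of a difference; the counts compare one setting with the other and give no verdict on the harmonic treatment.

This pair: a change of 0.1 kcal/mol in the difference, within the 0.8 kcal/mol that covers eight pairs in ten; in electronic energy as in the zero-point-corrected energy, the lower reaction energy belongs to the trifluoromethyl member.

How often such an estimate holds was counted on some computed cases of the class; for further cases it may hold less often.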